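`C/[CH:5]=[N+:6](/C(O)O)[O-:9]`

Let us put the bonds on the board. One bond has to be made, C5-O9, and nothing is broken outright. In the reactant `C/[CH:5]=[N+:6](/C(O)O)[O-:9]` the carbon C5 carries a methyl group and a hydrogen and is drawn with a double bond to N6. N6 bears the formal positive charge, the carbon with the two hydroxyl groups, and the oxygen O9, which bears the formal negative charge. In the product `C[CH:5]1[O:9][N:6]1C(O)O` both formal charges are gone. O9 is now joined to C5 as well as to N6, so a ring of three atoms stands where the open chain was. C5-N6 drops to a single bond in the drawing. N6-O9 is drawn single on both sides, and we leave it at that.

The reacting atoms are C5, N6 and O9 and no others, and at the transition state they form a ring of three atoms. O9 and C5 are both already attached to N6, so the new bond closes across that one atom.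

What do we want to know? How high is the barrier? Where on the path does the transition state lie? How long is the new bond there, and what is its bond order? And does the path run in one go or does it pause somewhere?

We need two conventions on the board, and then we walk. On the bookkeeping of electrons, the charges are IAO charges and the bond orders are of Wiberg's kind, in the IAO basis. On the energies, unless something else is named, an energy here is an electronic energy at B3LYP-D3(BJ)/def2-SVP in the gas phase, and a barrier is counted from the minimum at the reactant end of the path.

We start at the reactant end and keep our eyes on the distance between O9 and C5, the only contact that is not yet a bond in the drawing. Near the start of the stretch the calculation finds the top of the path: 6% into the stretch of the path in which the bonds change, the electronic energy at B3LYP-D3(BJ)/def2-SVP in the gas phase stands at 57.0 kcal/mol above the minimum at the reactant end of the path; C5-O9 is 2.00 Å long (bond order 0.40). As for the location of the saddle point, the transition state comes at 6% of the stretch of the path in which the bonds change, and judged by how far the bond changes have come, the transition state is early.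

For this closure the path's own level gives a 57.0 kcal/mol barrier in electronic energy above the minimum at the reactant end of the path at B3LYP-D3(BJ)/def2-SVP in the gas phase. A single-point energy on the same geometries yields a 52.1 kcal/mol barrier in electronic energy above the minimum at the reactant end of the path at ωB97M-V/def2-TZVP//B3LYP-D3(BJ)/def2-SVP in the gas phase.

Is there a second event hidden on the way to the ring? In the computed profile the path has a single stage.

Now we walk on toward the product and ask the same things of the same contact. Where do O9 and C5 stand once the ring is taking its drawn form, and where does the energy stand there? Toward the product end, 72% into the stretch of the path in which the bonds change, the electronic energy at B3LYP-D3(BJ)/def2-SVP in the gas phase stands at 30.0 kcal/mol above the minimum at the reactant end of the path; C5-O9 is 1.63 Å long (bond order 0.82).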